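`[H]/N=C(\N)[N:5](C)[O:8][CH2:2]C`

The bond to make is C2-N5 and the bond to break is C2-O8, both labelled in `[H]/N=C(\N)[N:5](C)[O:8][CH2:2]C>>[H]/N=C(\N)[N+:5](C)([O-:8])[CH2:2]C`. A carbon-nitrogen bond forms and a carbon-oxygen bond breaks: this step and the other members of its class, steps that start from one molecule, taken from two public data sets and computed anew, share this pattern of bonds. The sorting looks at the changing bonds and at which of them share an atom, at nothing beyond in the molecule; the members hold up to 10 non-hydrogen atoms.

The reactant is one neutral open-chain molecule with no formal charges. Its centre is a carbon that carries three nitrogens: an imine nitrogen, double-bonded to that carbon and bearing one hydrogen; an amino nitrogen; and N5. N5 has three single bonds, one to the central carbon, one to a methyl group and one to O8. O8 has two single bonds and links N5 to C2. C2 is the methylene carbon of an ethyl group: it holds two hydrogens and a methyl group besides its bond to O8. The two atoms that share C2 between them in this step, O8 and N5, are direct neighbours in the reactant. In the product the ethyl group stands on N5 through the new C2-N5 bond. N5 now bears four single bonds and a formal positive charge, and O8, bonded to N5 alone, bears a formal negative charge.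

Measured from the minimum at the reactant end of the path, the two barriers share one level, B3LYP-D3(BJ)/def2-SVP, which also gave geometries and harmonic frequencies; the gas counts as ideal, 1 atm, 298.15 K; in this class one molecule passes through the saddle point. Three terms lead from the electronic barrier to the free energy of activation: zero-point energy, thermal enthalpy, and minus the temperature times the entropy, each as a change. The electronic barrier of this step, 68.9 kcal/mol, becomes 67.8 kcal/mol in free energy: the correction amounts to -1.1 kcal/mol. Among 111 steps of this class the correction runs from -2.4 kcal/mol to -0.5 kcal/mol in four cases of five, with -1.6 kcal/mol as its median; the step told here lies inside that range. On a further step of the class take 1.6 kcal/mol off the electronic barrier and keep a margin of 1.1 kcal/mol: that held in at least four of five counted steps. 68.9 kcal/mol less 1.6 kcal/mol leaves 67.3 kcal/mol; computed: 67.8 kcal/mol; the gap, 0.5 kcal/mol, lies inside the margin.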